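`CC(=O)c1ccc([C:7](=O)[O:9]/[CH:5]=[N:8]/C)cc1`

N8-C7 has to be made and O9-C7 has to be broken in `CC(=O)c1ccc([C:7](=O)[O:9]/[CH:5]=[N:8]/C)cc1>>CC(=O)c1ccc([C:7](=O)[N:8](C)[CH:5]=[O:9])cc1`. As drawn, from left to right, this step is a Mumm rearrangement. Reading the drawing, C7 is the carbonyl carbon attached to the benzene ring, and the acetyl group stands at the opposite ring position. O9 joins C7 to C5, and C5 carries a double bond to N8, which bears the methyl group. In the product, N8 holds three carbons: the methyl carbon, C5 and C7. C5-O9 rises to a double bond and C5-N8 drops to a single bond, so C5 ends up as the carbon of a formyl group.

When I plan a reaction, the barrier is the number I look at, and any such number belongs to a level of theory. The saddle point for this step and the minima on both sides were optimised at B3LYP-D3(BJ)/def2-SVP, and the other levels here are single points on those same structures. Two questions are open. What does each switch of level do to the barrier? How high does the barrier stand at each one? What follows is electronic energy at B3LYP-D3(BJ)/def2-SVP in the gas phase wherever nothing else is named, with each barrier counted from the reactant at its lowest located minimum.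

Take the switches one at a time. The first keeps the basis set and trades the functional. In electronic energy in the gas phase, the change from B3LYP-D3(BJ)/def2-SVP to PBE0-D3(BJ)/def2-SVP//B3LYP-D3(BJ)/def2-SVP moves the barrier, counted from the reactant at its lowest located minimum, by 0.2 kcal/mol, which counts as about the same. The second trades both the functional and the basis set. In electronic energy in the gas phase, the change from B3LYP-D3(BJ)/def2-SVP to M06-2X/6-31G(d)//B3LYP-D3(BJ)/def2-SVP raises the barrier, counted from the reactant at its lowest located minimum, by 5.2 kcal/mol. The third trades both of them again. In electronic energy in the gas phase, the change from B3LYP-D3(BJ)/def2-SVP to ωB97M-V/def2-TZVP//B3LYP-D3(BJ)/def2-SVP raises the barrier, counted from the reactant at its lowest located minimum, by 1.7 kcal/mol.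

Now the barriers themselves, in that same order, beginning from the level of the geometry. The calculation gives the step a barrier of 22.4 kcal/mol in electronic energy above the reactant at its lowest located minimum at B3LYP-D3(BJ)/def2-SVP in the gas phase. The same saddle point carries a barrier of 22.2 kcal/mol in electronic energy above the reactant at its lowest located minimum at PBE0-D3(BJ)/def2-SVP//B3LYP-D3(BJ)/def2-SVP in the gas phase. The next single point yields a barrier of 27.6 kcal/mol in electronic energy above the reactant at its lowest located minimum at M06-2X/6-31G(d)//B3LYP-D3(BJ)/def2-SVP in the gas phase. The last of the set comes out as a barrier of 24.1 kcal/mol in electronic energy above the reactant at its lowest located minimum at ωB97M-V/def2-TZVP//B3LYP-D3(BJ)/def2-SVP in the gas phase.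

A chemist also asks what the step is worth from one end to the other, so what energy separates the starting compound from the product? The computed answer for the whole step is a reaction energy of -19.4 kcal/mol in electronic energy between the separate, relaxed molecules of the two sides at B3LYP-D3(BJ)/def2-SVP in the gas phase. Next in line stands a reaction energy of -20.6 kcal/mol in electronic energy between the separate, relaxed molecules of the two sides at PBE0-D3(BJ)/def2-SVP//B3LYP-D3(BJ)/def2-SVP in the gas phase. Then comes a reaction energy of -17.0 kcal/mol in electronic energy between the separate, relaxed molecules of the two sides at M06-2X/6-31G(d)//B3LYP-D3(BJ)/def2-SVP in the gas phase. The set closes with a reaction energy of -17.8 kcal/mol in electronic energy between the separate, relaxed molecules of the two sides at ωB97M-V/def2-TZVP//B3LYP-D3(BJ)/def2-SVP in the gas phase.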